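The question is what barrier each of the two orientations has in the cycloaddition of `N#CC[N:9]=[N+:3]=[N-:2]` with `[CH:5]#[C:6]OCC`, and how their transition states compare.

In the azide, N9 carries the cyanomethyl group, N3 is the central nitrogen and N2 is the terminal nitrogen. In the alkyne, C6 carries the ethoxy group through its oxygen, and C5 carries the hydrogen. Each end of the azide can meet each end of the triple bond, and this gives two orientations. The substituted carbon at substituted nitrogen path forms N9-C6 and N2-C5 and gives `CCO[c:6]1[cH:5][n:2][n:3][n:9]1CC#N`. In that product the ring carbon with the ethoxy group is bonded to N9, the nitrogen with the cyanomethyl group. The substituted carbon at terminal nitrogen path forms N9-C5 and N2-C6 and gives `CCO[c:6]1[cH:5][n:9](CC#N)[n:3][n:2]1`. In that product the ring carbon with the ethoxy group is bonded to N2, and the ring carbon with the hydrogen is bonded to N9. Each product holds a ring of five atoms, made of the three azide nitrogens and the two alkyne carbons.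

The forecaster reasoned that the oxygen lone pair would push electron density into the triple bond. It reasoned that C5 would be the nucleophilic end and that C6 would be comparatively electron-poor. The forecaster thought that N2 would be the electrophilic end of the azide and that N9 would be its nucleophilic end. The forecaster argued that the decisive new bond should join C5 to N2. The forecaster reasoned that N9-C5 and N2-C6 would pair like with like, a mismatch that would raise the barrier of that path. The forecaster expected that the substituted carbon at substituted nitrogen path would have the lower barrier and that a clear gap would separate the two.

The level is ωB97M-V/def2-TZVP//B3LYP-D3(BJ)/def2-SVP in the gas phase and the energies are given in electronic energy, unless something else is named; a barrier is counted from the separated molecules. On the order of the barriers, the blind forecast that the substituted carbon at substituted nitrogen path would have the lower barrier holds: the barrier in electronic energy above the separated molecules at ωB97M-V/def2-TZVP//B3LYP-D3(BJ)/def2-SVP in the gas phase on the substituted carbon at terminal nitrogen path, 20.9 kcal/mol, is higher than that on the substituted carbon at substituted nitrogen path, 16.8 kcal/mol. The blind forecast of 3.0 kcal/mol for the gap by which the substituted carbon at substituted nitrogen path would lie below the other, both barriers taken in electronic energy above the separated molecules at ωB97M-V/def2-TZVP//B3LYP-D3(BJ)/def2-SVP in the gas phase, came out 1.1 kcal/mol too small, which counts as a hit.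

The substituted carbon at substituted nitrogen path is favoured over the substituted carbon at terminal nitrogen path, of the paths computed, and the barrier in electronic energy above the separated molecules at ωB97M-V/def2-TZVP//B3LYP-D3(BJ)/def2-SVP in the gas phase of the substituted carbon at substituted nitrogen path lies 4.1 kcal/mol below that of the substituted carbon at terminal nitrogen path.

How far have the new bonds come at each transition state? For this question, by bond order is meant the Wiberg bond order in the IAO basis, at B3LYP-D3(BJ)/def2-SVP. On the substituted carbon at substituted nitrogen path the forming bonds are N9-C6 and N2-C5. N9-C6 has made 21% of its change in bond order at the transition state of the substituted carbon at substituted nitrogen path, and N2-C5 has made 20% of its change in bond order. N9-C6 and N2-C5 are about equally far along at the transition state of the substituted carbon at substituted nitrogen path, with a synchronicity of 0.96 at the transition state of the substituted carbon at substituted nitrogen path.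

The other path has N9-C5 and N2-C6 in their place. N9-C5 has made 22% of its change in bond order at the transition state of the substituted carbon at terminal nitrogen path, and N2-C6 has made 19% of its change in bond order. N9-C5 and N2-C6 are about equally far along at the transition state of the substituted carbon at terminal nitrogen path, with a synchronicity of 0.91 at the transition state of the substituted carbon at terminal nitrogen path.

Setting the two saddle points side by side, the mean share of their change in bond order that the two forming bonds have made at the transition state of the substituted carbon at terminal nitrogen path, 21%, and that at the transition state of the substituted carbon at substituted nitrogen path, 20%, are about the same. As for their place along the reaction, the transition state is early in both paths.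

For the two products, the reaction energy in electronic energy between the separate, relaxed molecules of the two sides at ωB97M-V/def2-TZVP//B3LYP-D3(BJ)/def2-SVP in the gas phase on the substituted carbon at terminal nitrogen path, -81.1 kcal/mol, and that on the substituted carbon at substituted nitrogen path, -81.0 kcal/mol, are about the same. A second pair of barriers comes from the method used for the geometries, and here the barrier in electronic energy above the separated molecules at B3LYP-D3(BJ)/def2-SVP in the gas phase on the substituted carbon at terminal nitrogen path, 14.3 kcal/mol, is higher than that on the substituted carbon at substituted nitrogen path, 11.5 kcal/mol.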